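Look at the board: `C/[CH:7]=[CH:4]/[CH:5]=[CH:8]/Cl.CC(C)OC[CH:6]=[O:9]>>CC(C)OC[C@@H:6]1[C@H:8](Cl)[CH:5]=[CH:4][C@H:7](C)[O:9]1`. What sits on the reacting atoms? In the first molecule, a methyl group is on C7 and a chlorine on C8, the two ends of the chain C7, C4, C5, C8. In the second, C6 is the aldehyde carbon, double-bonded to O9, and next to it stands a methylene carrying the isopropoxy group.

Which bonds have to change? C8-C6 forms and C7-O9 forms, so a six-membered ring closes with O9 in it. C6-O9 drops to a single bond, C8-C5 drops to a single bond, C4-C7 drops to a single bond, and C5-C4 rises to a double bond. The step drawn here, read from left to right, is a hetero-Diels-Alder reaction of a diene with a heterodienophile.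

The saddle point and the minima on both sides were optimised at B3LYP-D3(BJ)/def2-SVP. At the saddle point, the reacting atoms form a ring of six atoms, and the shape is endo. What is open for you now? How high is the barrier, and how far does that number differ from level to level?

Start with the ground rules: unless something else is named, barriers are counted from the separated molecules and given in electronic energy, in the gas phase, at B3LYP-D3(BJ)/def2-SVP. On the optimised structures, the calculation gives a 15.7 kcal/mol barrier above the separated molecules, in electronic energy at B3LYP-D3(BJ)/def2-SVP in the gas phase. Now keep the same functional and change the basis set: a single point yields a 20.7 kcal/mol barrier above the separated molecules, in electronic energy at B3LYP-D3(BJ)/def2-TZVP//B3LYP-D3(BJ)/def2-SVP in the gas phase. Keep that basis set and change the functional, and you read an 18.3 kcal/mol barrier above the separated molecules, in electronic energy at PBE0-D3(BJ)/def2-TZVP//B3LYP-D3(BJ)/def2-SVP in the gas phase. Another functional with another basis set brings a 19.2 kcal/mol barrier above the separated molecules, in electronic energy at M06-2X/6-31G(d)//B3LYP-D3(BJ)/def2-SVP in the gas phase.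

And the product side? Take the levels in the same order. You begin with a reaction energy that comes to -30.7 kcal/mol between the separate, relaxed molecules of the two sides, in electronic energy at B3LYP-D3(BJ)/def2-SVP in the gas phase. Next stands a reaction energy that comes to -22.7 kcal/mol between the separate, relaxed molecules of the two sides, in electronic energy at B3LYP-D3(BJ)/def2-TZVP//B3LYP-D3(BJ)/def2-SVP in the gas phase. After that you find a reaction energy that comes to -31.6 kcal/mol between the separate, relaxed molecules of the two sides, in electronic energy at PBE0-D3(BJ)/def2-TZVP//B3LYP-D3(BJ)/def2-SVP in the gas phase. The series closes with a reaction energy that comes to -36.4 kcal/mol between the separate, relaxed molecules of the two sides, in electronic energy at M06-2X/6-31G(d)//B3LYP-D3(BJ)/def2-SVP in the gas phase.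

Now back to the barriers: how far does each one lie from the geometry's own level? Go through them in order. For the same functional with another basis set, from B3LYP-D3(BJ)/def2-SVP to B3LYP-D3(BJ)/def2-TZVP//B3LYP-D3(BJ)/def2-SVP the barrier, counted from the separated molecules, rises by 5.0 kcal/mol; both barriers are in electronic energy in the gas phase. Next in line, from B3LYP-D3(BJ)/def2-SVP to PBE0-D3(BJ)/def2-TZVP//B3LYP-D3(BJ)/def2-SVP the barrier, counted from the separated molecules, rises by 2.6 kcal/mol; both barriers are in electronic energy in the gas phase. And for the remaining level, from B3LYP-D3(BJ)/def2-SVP to M06-2X/6-31G(d)//B3LYP-D3(BJ)/def2-SVP the barrier, counted from the separated molecules, rises by 3.5 kcal/mol; both barriers are in electronic energy in the gas phase.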